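As drawn, `C/[CH:7]=[S+:5]/[O-:3].CO[CH:4]=[CH2:6]>>CO[C@@H:4]1[C@H:7](C)[S:5][O:3][CH2:6]1` has a methyl group and one hydrogen on C7 of the sulfine, and a methoxy group and one hydrogen on C4 of the alkene, whose other carbon, C6, is a methylene end.

As drawn, from left to right, this step is a 1,3-dipolar cycloaddition of a sulfine (a thiocarbonyl oxide) to an alkene.

This sulfine has two forms, and this step starts from the one with the larger group on carbon across from the oxygen; its barrier and reaction energy count from that form alone.

The sulfine `C/[CH:7]=[S+:5]/[O-:3]` is a chain of three atoms: C7 is double-bonded to S5, and S5 is bonded to O3, with the formal plus charge on S5 and the formal minus charge on O3. Two bonds form: C7-C4 forms between the two substituted carbons, and O3-C6 forms between the sulfine's oxygen and the methylene end. C7-S5 drops to a single bond, and C4-C6 drops to a single bond. The product `CO[C@H]1COS[C@H]1C` is a five-membered ring with sulfur and oxygen side by side and no formal charges.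

One level throughout, B3LYP-D3(BJ)/def2-SVP, gas phase, geometries and harmonic frequencies included; in this class two molecules meet at the saddle point; each barrier is taken from the separated molecules.

To the electronic barrier is added the change in zero-point energy, the energy that a molecule's vibrations keep even at absolute zero.

A correction of +1.2 kcal/mol leads from this step's barrier of 14.2 kcal/mol in electronic energy to 15.4 kcal/mol with zero-point energy.

Four in five of 491 counted steps of the class show a correction from +1.3 kcal/mol to +1.8 kcal/mol, median +1.5 kcal/mol; this step's correction lies under that range.

With only the electronic barrier of a further step in hand: add 1.5 kcal/mol, keep 0.3 kcal/mol as margin; at least four of five counted steps lay inside.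

The rule's answer for this step is 15.7 kcal/mol, the calculated barrier 15.4 kcal/mol; they part by 0.3 kcal/mol: inside the margin; the margin is the greater distance from the median to an end of the range, so a step past the end nearer the median may still fall inside it. A basis as small as def2-SVP describes oxidised sulfur poorly. With the geometries unchanged, a better level, ωB97M-V/def2-TZVP, gives this step an electronic barrier of 25.7 kcal/mol.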